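What the forecaster meets first is the pair of structures on our board: `O=C(C(F)(F)F)[C:5]#[N+:8][S-:3].COC(=O)[C:6]#[C:4]C(F)(F)F>>COC(=O)[c:6]1[c:5](C(=O)C(F)(F)F)[n:8][s:3][c:4]1C(F)(F)F`. As drawn, from left to right, this step is a 1,3-dipolar cycloaddition of a nitrile sulfide to an alkyne. Partner A is `O=C([C:5]#[N+:8][S-:3])C(F)(F)F`, which bears S3, C5 and N8, and partner B is `COC(=O)[C:6]#[C:4]C(F)(F)F`, which bears C4 and C6. The forecaster reasoned at once that trading two pi bonds for two sigma bonds should make this step strongly exothermic. It reasoned that such a drive should push the transition state toward the reactant side, with both new bonds still long.

Let us read the drawing slowly before we go on. In partner A, C5 carries the trifluoroacetyl group and is triple-bonded to N8, and S3 sits at the far end, on N8. In partner B, C6 carries the ester group and C4 carries the trifluoromethyl group. C5 forms a new bond to C6 and S3 forms a new bond to C4, so a ring of five atoms closes.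

Now the substituents. The forecaster judged that the ester group and the trifluoromethyl group should leave partner B electron-poor. The forecaster reasoned that the trifluoroacetyl group should also draw density out of partner A. The forecaster took both partners to be deactivated and so expected the barrier to stand above that of an unsubstituted alkyne, but that premise is probably mistaken for partner B, since electron-withdrawing groups normally activate an alkyne toward a nitrile sulfide. The forecaster also thought nitrile sulfides intrinsically reactive dipoles. It expected the cost of bringing two molecules together to add to the free energy barrier.

Then the lengths. The forecaster reasoned that the size of the sulfur atom and a more covalent carbon-carbon contact should leave S3-C4 distinctly longer than C5-C6 at the transition state. It concluded that these long distances and the exothermic drive should make the transition state early.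

Let us leave the forecast there and open the calculation. The level is ωB97X-D/def2-TZVP//B3LYP-D3(BJ)/def2-SVP in the gas phase and the energies are given in free energy (harmonic, 1 atm), unless something else is named; a barrier is counted from the separated molecules. On the route itself, the path runs in one stage. We begin with the whole step, which carries a reaction energy in free energy (harmonic, 1 atm) between the separate, relaxed molecules of the two sides at ωB97X-D/def2-TZVP//B3LYP-D3(BJ)/def2-SVP in the gas phase that comes to -73.0 kcal/mol. How high is the pass between the two sides? The calculation puts the climb at a barrier of 21.7 kcal/mol in free energy (harmonic, 1 atm) above the separated molecules at ωB97X-D/def2-TZVP//B3LYP-D3(BJ)/def2-SVP in the gas phase. The blind forecast of 21.0 kcal/mol for the barrier in free energy (harmonic, 1 atm) above the separated molecules at ωB97X-D/def2-TZVP//B3LYP-D3(BJ)/def2-SVP in the gas phase was 0.7 kcal/mol too low, which counts as a hit.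

What does it cost the two molecules to take up the geometry of the pass? The electronic distortion energy of partner B at B3LYP-D3(BJ)/def2-SVP in the gas phase, 7.6 kcal/mol, is smaller than that of partner A, 9.5 kcal/mol. Opposite these two costs stands an electronic interaction energy of -17.1 kcal/mol between the two distorted partners at the transition state at B3LYP-D3(BJ)/def2-SVP in the gas phase.

Now we can walk over to the geometry of the saddle point. The optimised structure has a C5-C6 distance of 2.41 Å at the transition state. The forecast of 2.22 Å for C5-C6 was 0.19 Å too short. Across the opening, the sulfur end shows an S3-C4 distance of 2.72 Å. The forecast of 2.58 Å for S3-C4 was 0.14 Å too short, which counts as a hit. For scale, we write beside these the closed ring, with a C5-C6 distance of 1.44 Å at the product end of the path and an S3-C4 distance of 1.73 Å.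

How far have the electrons moved by this point? Charges are IAO charges and bond orders are Wiberg bond orders in the IAO basis, at B3LYP-D3(BJ)/def2-SVP. Between the partners, partner A has given up 0.10 e of charge at the transition state, and partner B has taken up 0.10 e of charge at the transition state. For the two forming bonds, the bond order of C5-C6 at the transition state, 0.18, and that of S3-C4, 0.20, are about the same. The multiple bonds of the two partners stand at a C5-N8 bond order of 2.12 at the transition state and a C6-C4 bond order of 2.55. Let us turn the bond orders into progress: C5-C6 has covered 15% of the way to its product bond order, and S3-C4 has covered 17% of the way to its product bond order. S3-C4 and C5-C6 are about equally far along at the transition state. The two forming bonds have made 16% of their change in bond order on average at the transition state. The blind forecast that the transition state would be early holds: the transition state is early.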